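Start with the bonds that change, read straight off the drawing: `C[C:6]1=[N:4][NH:7][C:8](C)([C:3](=O)O)C1>>C[C@:6]1([C:3](=O)O)C[C-:8](C)[NH+:7]=[N:4]1`.

The starting material is a five-membered ring holding two neighbouring nitrogens. N4 is doubly bonded to C6, a ring carbon that carries a methyl group. N7 carries a hydrogen and is joined to C8, a ring carbon bearing a methyl group and the carboxylic acid group. C3 is the carbon of that acid group. A methylene links C8 and C6 and closes the ring. In the product the acid group stands on C6. So C8-C3 breaks and C3-C6 forms, and the whole acid group travels across the ring from one carbon to the other. C6-N4 drops to a single bond. As drawn, N7 and N4 are now doubly bonded, N7 has a formal positive charge and C8 a formal negative one.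

The drawing puts formal charges on two atoms of the product. What do the atoms bear in the calculation, at the two ends of the path and at the saddle point between them?

In e, and in the order reactant end of the path, transition state, product end, the labelled atoms bear these IAO charges, at B3LYP-D3(BJ)/def2-SVP: C8 0.09, 0.05, 0.03; C3 0.51, 0.40, 0.52; C6 0.11, 0.11, 0.09; N4 -0.20, -0.24, -0.41; N7 -0.28, -0.07, 0.01.

The migrating carbon is the one to look at next. C3 is attached to two oxygens throughout and swaps one ring carbon for the other. Along the path, C3 is more negative at the transition state than at either end of the path: by 0.11 e than at the reactant end, by 0.12 e than at the product end.

Which of the labelled atoms changes its charge by the greatest amount on the climb? N7 is the ring nitrogen with the hydrogen, sitting right beside the carbon that the acid group leaves, and among the labelled atoms N7 has become more positive by 0.21 e on the way to the transition state, more than any other.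

How polar is the saddle point as a whole? The computed charges show that taken together, the labelled atoms bear less charge, whatever its sign, at the transition state than at either end of the path.

Now the bonds. How far has the acid group let go of C8 at the saddle point, and how far has it taken hold of C6? What happens meanwhile in the two carbon-nitrogen bonds next to those carbons?

Bond by bond, the Wiberg order (IAO basis, at B3LYP-D3(BJ)/def2-SVP) at the reactant end of the path, then at the transition state, then at the product end: C3-C6 0.00, 0.47, 0.91; C8-C3 0.91, 0.35, 0.01; C8-N7 0.97, 1.24, 1.46; C6-N4 1.80, 1.31, 0.98.

What kind of motion carries the molecule over the top? According to the frequency analysis, the transition state has a single imaginary frequency of 483i cm-1; of the stretching of the two forming and breaking bonds in that mode C3-C6 makes up the largest share, 57%.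

That leaves the height of the climb for this walk of the acid group across the ring. The calculation gives a barrier of 53.6 kcal/mol in electronic energy above the minimum at the reactant end of the path at ωB97M-V/def2-TZVP//B3LYP-D3(BJ)/def2-SVP in the gas phase.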